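At first sight the forecaster thought of a ketene meeting an aldehyde and closing a four-membered lactone ring. Partner A is `O=[C:1]=[CH:4]Cl`, which bears C1 and C4, and partner B is `[O:2]=[CH:6]CC1CCCC1`, which bears O2 and C6. Every atom of both partners ends up in the product. There C1 is joined to O2 and C4 is joined to C6, with the chlorine still on C4 and the cyclopentylmethyl chain still on C6.

The forecaster reasoned that C1 would be strongly electrophilic and that O2 would be the nucleophile. It pictured the oxygen lone pair feeding into C1 while the ketene bent toward C6. The carbon-oxygen contact should then be the well-formed one at the saddle point, with the carbon-carbon distance still long. The forecaster judged that the chlorine on C4 would make the ketene more electrophilic, and that this would lower the barrier. It argued that the cyclopentylmethyl group would neither donate strongly nor get in the way much, and that the aldehyde would be a moderate nucleophile. It reasoned that with no Lewis acid present the climb would also have to pay for organising the two partners. The forecaster concluded that the transition state would be early since the second bond would have barely begun.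

Now for the computed path. The path runs in one stage, and its saddle point has a single imaginary frequency of 313i cm-1. The optimised structure there has C4-C6 measuring 2.44 Å at the transition state; the forecast of 2.50 Å for C4-C6 came out 0.06 Å too long, which counts as a hit. The other new bond comes with C1-O2 measuring 1.67 Å, and the forecast of 1.90 Å for C1-O2 came out 0.23 Å too long. The finished ring has C4-C6 measuring 1.54 Å at the product end of the path and C1-O2 measuring 1.37 Å.

Distances alone give a chemist only part of the story. By bond order is meant the Wiberg bond order in the IAO basis, by charge the IAO charge, at B3LYP-D3(BJ)/def2-SVP. At the saddle point, the bond order of C4-C6 at the transition state, 0.26, is smaller than that of C1-O2, 0.54. The two double bonds of the partners stand at a bond order of 1.35 for C4-C1 at the transition state and a bond order of 1.43 for C6-O2. Charge moves between the molecules as well: partner A has taken up 0.14 e of charge at the transition state, and partner B has given up 0.14 e of charge at the transition state. On O2 the calculation has a charge of -0.40 e on O2 at the reactant end of the path and a charge of -0.32 e on O2 at the transition state. Bond by bond, C4-C6 has made 26% of its change in bond order, while C1-O2 has made 51% of its change in bond order. The two forming bonds have made 39% of their change in bond order on average. As for the look of the saddle point, the blind forecast that the transition state would be early holds: the transition state is early.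

That leaves the energy, which is what a chemist planning this reaction asks about. The level is PBE0-D3(BJ)/def2-TZVP//B3LYP-D3(BJ)/def2-SVP in the gas phase and the energies are given in free energy (low modes after Grimme, 1 atm), unless something else is named; a barrier is counted from the complex of the two partners. The step as a whole comes out with a -31.3 kcal/mol reaction energy in free energy (low modes after Grimme, 1 atm) between the minima at the two ends of the path at PBE0-D3(BJ)/def2-TZVP//B3LYP-D3(BJ)/def2-SVP in the gas phase. The height to clear is a barrier of 17.6 kcal/mol in free energy (low modes after Grimme, 1 atm) above the complex of the two partners at PBE0-D3(BJ)/def2-TZVP//B3LYP-D3(BJ)/def2-SVP in the gas phase. The blind forecast of 23.0 kcal/mol for the barrier in free energy (low modes after Grimme, 1 atm) above the complex of the two partners at PBE0-D3(BJ)/def2-TZVP//B3LYP-D3(BJ)/def2-SVP in the gas phase came out 5.4 kcal/mol too high.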